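On seeing `c1cc(N2CCN(CC2)C(Cn2nc([c:7](c2C)[Cl:1])Br)=O)cc(c1Cl)OC.c1ccc[c:8](c1)[O-:2]>>c1[c:8]([O:2][c:7]2c(nn(c2C)CC(=O)N2CCN(c3cc(c(Cl)cc3)OC)CC2)Br)cccc1.[Cl-:1]`, the forecaster judged C7 a poor site for attack by O2. In kind, the step is an attack by an anionic nucleophile at a halogen-bearing aromatic carbon. As drawn, C7-O2 forms and C7-Cl1 breaks, and O2 carries the formal negative charge of the phenoxide. C7 bears Cl1, with a bromine-bearing carbon on one side and a methyl-bearing carbon on the other.

The forecaster reasoned that C7 was the most electron-rich carbon of the pyrazole. It argued that no strong acceptor sat ortho or para to C7. It expected the ring to hold the incoming charge poorly. The forecaster inferred that this should raise the barrier. The forecaster expected the phenoxide to bind firmly to the substrate, and it reasoned that this binding would add to the barrier.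

What of the geometry at the saddle point? The forecaster reasoned that oxygen and chlorine would have to share the negative charge. It expected the ring to accept little of it. C7-O2 should therefore be substantially formed but long. The forecaster thought chloride a better leaving group than phenoxide. It expected C7-Cl1 to be clearly stretched, since chloride should depart readily once the ring was loaded with charge.

What has to be known now? A sceptic wants the ground rules before any number. The scale is gas-phase electronic energy, from the partners' complex, where nothing else is named. The source of both geometries and energies is OrbMol v2 (a neural network potential).

How high, then, is the step? It faces a barrier that comes to 38.9 kcal/mol. The blind guess of 34.0 kcal/mol for the barrier ended up 4.9 kcal/mol too low. And what energy separates the two sides of the step? The calculation reports a reaction energy that comes to -16.8 kcal/mol between the minima at either end, where the products stay together as one complex. One starting conformer underlies the barrier.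

What has to be known next is how the two changing bonds and their neighbour appear at the saddle point. A measure is needed for that, and here the charges and the Wiberg bond orders were computed with GFN2-xTB. The optimised saddle point shows a bond order of 0.56 for C7-O2 in the transition structure, a bond order of 0.72 for C7-Cl1 and a bond order of 1.14 for C8-O2.

Each changing bond needs its distance as well as its order. Take the breaking bond: the computation shows a C7-Cl1 length of 1.71 Å at the reactant end of the path and a C7-Cl1 distance of 1.91 Å in the transition structure. The guess of 2.20 Å for C7-Cl1 proved 0.29 Å too long. Then O2: how close does it stand to C7? The optimised structures have C7-O2 of length 1.37 Å at the product end and a C7-O2 distance of 1.70 Å at the saddle point. The guess of 1.85 Å for C7-O2 ended up 0.15 Å too long. The potential approximates ωB97M-V in def2-TZVPD. The energy of the saddle point was lowered by three tenths of a kcal/mol, to agree with DFT on similar steps.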